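Which bonds change in the step `C[c:2]1[n:9][n:3][cH:4][n:1][n:5]1.N#CC[CH:10]=[CH2:11]>>C[C@@:2]12[N:9]=[N:3][C@@H:4]([N:1]=[N:5]1)[C@H:10](CC#N)[CH2:11]2`, and what barrier does the calculation give for it?

Two bonds have to be made, C2-C11 and C4-C10, and no bond has to be broken outright; the other seven changes on the list are changes of bond order. The partner `C[c:2]1[n:9][n:3][cH:4][n:1][n:5]1` is a six-membered ring, and read around it the atoms run C2, N9, N3, C4, N1, N5. C2 and C4 therefore stand opposite each other, C2 flanked by N9 and N5, C4 flanked by N3 and N1. C2 carries the methyl group and C4 carries a hydrogen. The partner `[CH2:11]=[CH:10]CC#N` offers one carbon-carbon double bond, between C10 and C11. C11 is its terminal methylene end, and C10 carries a methylene group that bears the cyano group. The cyano group has no labelled atoms, and none of its bonds changes.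

The two ends of that double bond join the two opposite ring carbons: C11 bonds to C2, the carbon with the methyl group, and C10 bonds to C4, the carbon with the hydrogen. Each of C2 and C4 then holds four bonded neighbours. The ring bonds C2-N5, C2-N9, N1-C4 and N3-C4 each drop to a single bond, while N5-N1 and N9-N3 each rise to a double bond. C11-C10 drops to a single bond. The product `C[C@:2]12[CH2:11][C@@H:10](CC#N)[C@H:4]([N:1]=[N:5]1)[N:3]=[N:9]2` is bicyclic: C2 and C4 are bridgeheads linked by three two-atom bridges, with N9 and N3 in the first, N5 and N1 in the second, and C11 and C10 in the third. All four nitrogens stay in the product.

Energies are electronic, at B3LYP-D3(BJ)/def2-SVP; the barrier is counted from the complex of the two partners; each number in a solvent rests on single points at the gas-phase geometries and is set against the gas phase; 0.5 kcal/mol or less counts as about the same. The calculation gives this step a barrier of 16.6 kcal/mol in the gas phase. In acetonitrile the conductor-like model lowers the barrier by 1.8 kcal/mol and SMD lowers it by 0.8 kcal/mol. In toluene the conductor-like model lowers the barrier by 0.9 kcal/mol and SMD raises it by 1.1 kcal/mol. Of the two solvents in the conductor-like model, acetonitrile gives the lower barrier, by 0.9 kcal/mol. The charges are IAO charges. The labelled atoms are, as drawn, the six ring atoms C2, N9, N3, C4, N1 and N5 of `C[c:2]1[n:9][n:3][cH:4][n:1][n:5]1` and the two alkene carbons C10 and C11 of `[CH2:11]=[CH:10]CC#N`; at them C2-C11 and C4-C10 form, C2-N5, C2-N9, N1-C4, N3-C4 and C11-C10 drop to single bonds, and N5-N1 and N9-N3 rise to double bonds. Signs aside, the labelled atoms bear about as much charge at the transition state as at the reactant end of the path. In every 100 steps computed alike whose labelled atoms bear about as much charge, signs aside, at the transition state, acetonitrile in the conductor-like model lowers the barrier in 54, raises it in 13 and leaves it about the same in 33: this step belongs to the 54 with the lower barrier; in SMD acetonitrile lowers this step's barrier.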